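Student: In this rearrangement only one bond is drawn as breaking, so what is there to follow along the path?

Tutor: Start with what the drawing shows. The reactant is `C=C[C:9]12O[N:1]1[C:4](C)=[CH:3]2`, the product `C=C[c:9]1o[n:1][c:4](C)[cH:3]1`. In the reactant C9 carries a vinyl group and is bonded to the oxygen, to N1 and to C3. The oxygen is also bonded to N1, so C9, N1 and the oxygen make a three-membered ring. N1 is joined to C4, which bears a methyl group and is drawn with a double bond to C3, and C3 carries a hydrogen and closes back onto C9. That makes a four-membered ring as well, and the two rings share one edge, the C9-N1 bond.

In the product that shared edge is gone. C9-N1 breaks, and what remains is one five-membered ring running from C9 through the oxygen, N1, C4 and C3. The vinyl group still sits on C9 and the methyl group on C4. The other ring bonds, C9-C3, C4-C3 and C4-N1, stay in place as connections, and the product is drawn with a delocalised ring.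

So the questions are these. How long is C9-N1 at successive points of the path, and what does the energy stand at there? Where does the transition state lie? How high is the barrier? Does the path run in one go?

Two conventions before any value appears. For the energies, what follows is electronic energy at B3LYP-D3(BJ)/def2-SVP in the gas phase wherever nothing else is named, with each barrier counted from the minimum at the reactant end of the path. For the bonding, by bond order is meant the Wiberg bond order in the IAO basis, by charge the IAO charge.

Now walk from the reactant end and keep your eye on the shared edge of the two rings. In the middle region, 45% into the stretch of the path in which the bonds change, the electronic energy at B3LYP-D3(BJ)/def2-SVP in the gas phase stands at 15.1 kcal/mol above the minimum at the reactant end of the path; C9-N1 is 1.74 Å long (bond order 0.67).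

A marker for this bond comes next on the walk: C9-N1 reaches half of its change at 66% of the stretch of the path in which the bonds change.

Where is the top? In the calculation the transition state lies at 81% of that stretch. Judged by how far the bond changes have come, the transition state is late. As for the shape of the profile, the path has a single stage.

How high is that top? The path's own level yields a barrier of 20.4 kcal/mol in electronic energy above the minimum at the reactant end of the path at B3LYP-D3(BJ)/def2-SVP in the gas phase. A single-point energy on the same geometries comes out as a barrier of 22.7 kcal/mol in electronic energy above the minimum at the reactant end of the path at ωB97M-V/def2-TZVP//B3LYP-D3(BJ)/def2-SVP in the gas phase.

What is left to look at lies beyond the saddle point, close to the end of the stretch. Look once again at the distance between C9 and N1 and at what remains of their bond. There, 97% into the stretch of the path in which the bonds change, the electronic energy at B3LYP-D3(BJ)/def2-SVP in the gas phase stands at 18.4 kcal/mol above the minimum at the reactant end of the path; C9-N1 is 1.98 Å long (bond order 0.20).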